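How can one saddle point have several barriers, and which one do I quote?

Start with the ring of six reacting atoms in which the bonds change, here in the step `CS/[CH:8]=[CH:4]/[CH:6]=[CH2:9].CC(=O)OC[CH:7]=[O:2]>>CS[C@H:8]1[CH:4]=[CH:6][CH2:9][C@@H:7](COC(C)=O)[O:2]1`. The step drawn here, read from left to right, is a hetero-Diels-Alder reaction of a diene with a heterodienophile. Walk round that ring with me. C8, C4, C6 and C9 are the four-carbon chain of `[CH2:9]=[CH:6]/[CH:4]=[CH:8]/SC`, and the methylsulfanyl group stands on C8. C7 and O2 are the carbon and the oxygen of the double bond in `CC(=O)OC[CH:7]=[O:2]`, and C7 carries the acetoxymethyl group. C9-C7 is one new bond. C8-O2 is the other new bond, and it closes the ring. C6-C4 rises to a double bond. C9-C6 drops to a single bond, C4-C8 drops to a single bond, and C7-O2 drops to a single bond. The transition state of this path is endo, with the acetoxymethyl group as the reference group.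

That is what the drawing tells you, and now come the questions. How high does this saddle point stand? From where is it counted: from the two molecules kept separate, or from the two of them sitting in a complex? And how far does the number move if the geometries stay as they are and the level of theory changes?

What follows is electronic energy at ωB97M-V/def2-TZVP on geometries from B3LYP-D3(BJ)/def2-SVP in the gas phase, with each barrier counted from the separated molecules, wherever nothing else is named. Counted that way, the calculation gives a 19.1 kcal/mol barrier at ωB97M-V/def2-TZVP//B3LYP-D3(BJ)/def2-SVP in the gas phase, in electronic energy, above the separated molecules. Now take the complex as the starting point. The same saddle point then carries a 24.2 kcal/mol barrier at ωB97M-V/def2-TZVP//B3LYP-D3(BJ)/def2-SVP in the gas phase, in electronic energy, above the complex of the two partners. That complex is the minimum at the reactant end of the path, a starting point of its own.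

How far apart do the two zeros lie at the level that produced the geometries? Counted from the complex of the two partners the barrier in electronic energy at B3LYP-D3(BJ)/def2-SVP in the gas phase is 8.9 kcal/mol higher than counted from the separated molecules. One caution: in a basis of this size each partner borrows the other's basis functions once the two are close, which lowers the complex and the transition state by a few kcal/mol against the separated molecules (basis-set superposition).

Now go back to the separated molecules as the zero, hold every geometry fixed, and change the level alone. What does each level give for this one saddle point? With the saddle point and the minima on both sides kept as optimised at B3LYP-D3(BJ)/def2-SVP, the barrier in electronic energy above the separated molecules in the gas phase comes to 11.3 kcal/mol at B3LYP-D3(BJ)/def2-SVP, 21.6 kcal/mol at B3LYP/6-31G(d), 16.6 kcal/mol at B3LYP-D3(BJ)/def2-TZVP, 15.6 kcal/mol at M06-2X/6-31G(d) and 19.1 kcal/mol at ωB97M-V/def2-TZVP. Each of these can also be read against the level that made the geometries. In turn, set against B3LYP-D3(BJ)/def2-SVP, B3LYP/6-31G(d)//B3LYP-D3(BJ)/def2-SVP raises the barrier, counted from the separated molecules, by 10.3 kcal/mol; both barriers are in electronic energy in the gas phase. Next, set against B3LYP-D3(BJ)/def2-SVP, B3LYP-D3(BJ)/def2-TZVP//B3LYP-D3(BJ)/def2-SVP raises the barrier, counted from the separated molecules, by 5.3 kcal/mol; both barriers are in electronic energy in the gas phase. And finally, set against B3LYP-D3(BJ)/def2-SVP, M06-2X/6-31G(d)//B3LYP-D3(BJ)/def2-SVP raises the barrier, counted from the separated molecules, by 4.3 kcal/mol; both barriers are in electronic energy in the gas phase.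

That leaves the product end of the path, the ring `CS[C@H:8]1[CH:4]=[CH:6][CH2:9][C@@H:7](COC(C)=O)[O:2]1`, with C9-C7 and C8-O2 in place. The step has a -14.4 kcal/mol reaction energy at B3LYP-D3(BJ)/def2-SVP in the gas phase, in electronic energy, between the minima at the two ends of the path. It has a -18.2 kcal/mol reaction energy at ωB97M-V/def2-TZVP//B3LYP-D3(BJ)/def2-SVP in the gas phase, in electronic energy, between the minima at the two ends of the path.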